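What can be read off the drawing before any energy is asked for? The pentafluorophenyl member runs `Fc1c(F)c(F)c(/[CH:1]=[S+:5]/[O-:9])c(F)c1F.CS[CH:6]=[CH2:3]>>CS[C@H:6]1[C@H:1](c2c(F)c(F)c(F)c(F)c2F)[S:5][O:9][CH2:3]1`, and the other member differs in its dipole alone, `[O-:9]/[S+:5]=[CH:1]/c1cccc(Cl)c1`, which bears a 3-chlorophenyl group. In each dipole C1 carries the aryl group, S5 stands between C1 and O9, and the alkene `[CH2:3]=[CH:6]SC` has its methylthio group on C6, with C3 as a bare methylene end. Two bonds form, C1-C6 and O9-C3, and the drawn product has a ring of five atoms. C6-C3 drops to a single bond, and so does C1-S5. The one thing varied is the group on C1, an atom of the forming bond C1-C6. Both members take the exo path.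

What should such a change do? The forecaster reasoned that the main orbital interaction would run from the filled orbital of the alkene into the empty orbital of the dipole. Whatever pulled that empty orbital down should lower the barrier. The forecaster expected the five fluorines to draw density out of the dipole more strongly than the single chlorine would. It concluded that the pentafluorophenyl member would have the lower barrier, and it guessed a size for the gap.

Barriers are counted from the separated molecules; unless something else is named they are given in electronic energy, in the gas phase, at ωB97M-V/def2-TZVP//B3LYP-D3(BJ)/def2-SVP. On the two barriers themselves: the blind forecast that the pentafluorophenyl member would have the lower barrier does not hold: the barrier in electronic energy above the separated molecules at ωB97M-V/def2-TZVP//B3LYP-D3(BJ)/def2-SVP in the gas phase for the pentafluorophenyl member, 22.6 kcal/mol, is higher than that for the 3-chlorophenyl member, 21.3 kcal/mol. The blind forecast of 2.5 kcal/mol for the gap by which the pentafluorophenyl member would lie below the other, both barriers taken in electronic energy above the separated molecules at ωB97M-V/def2-TZVP//B3LYP-D3(BJ)/def2-SVP in the gas phase, came out 3.8 kcal/mol too large. Counted member against member, the barrier in electronic energy above the separated molecules at ωB97M-V/def2-TZVP//B3LYP-D3(BJ)/def2-SVP in the gas phase of the 3-chlorophenyl member lies 1.3 kcal/mol below that of the pentafluorophenyl member.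

What has to be known next is the state of the bonds at the saddle point. The bond to ask about is C1-C6, which touches the changed group, and then O9-C3. The bond orders are of Wiberg's kind, in the IAO basis, at B3LYP-D3(BJ)/def2-SVP. Where on the path do the two saddle points stand? The transition state is early in both members. And bond by bond? The two members are about the same in the mean share of their change in bond order that the two forming bonds have made, the share of its change in bond order that C1-C6 has made, the share of its change in bond order that O9-C3 has made and the synchronicity, all at the transition state.

Where does the step end, once the ring has closed? The reaction energy in electronic energy between the separate, relaxed molecules of the two sides at ωB97M-V/def2-TZVP//B3LYP-D3(BJ)/def2-SVP in the gas phase for the pentafluorophenyl member, -32.9 kcal/mol, and that for the 3-chlorophenyl member, -33.3 kcal/mol, are about the same.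

One question remains: what do the two barriers come to at the geometry's own level? The barrier in electronic energy above the separated molecules at B3LYP-D3(BJ)/def2-SVP in the gas phase for the 3-chlorophenyl member, 9.2 kcal/mol, is lower than that for the pentafluorophenyl member, 11.0 kcal/mol.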